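`C[C@@:3]1(O)[O:8][CH2:2][CH2:4]1`

What barrier does this step have in two kinds of calculation, where does it stand among the steps of its class, and what does that give for a next step of the class? C3 carries a methyl group and a hydroxyl group, O8 next to it is a ring oxygen, and C2 and C4 are methylene carbons: `C[C@@:3]1(O)[O:8][CH2:2][CH2:4]1>>C[C:3](O)=[O:8].[CH2:2]=[CH2:4]`. A class here gathers steps in which the same bonds change; in this step a carbon-carbon bond breaks, a carbon-oxygen bond breaks, a carbon-carbon single bond becomes a double bond and a carbon-oxygen single bond becomes a double bond; its fellow members are steps that start from one molecule, from two public data sets, recomputed here. The class takes in which changing bonds share an atom and leaves out all else in a structure; in size the members go up to 9 non-hydrogen atoms. The reactant is one molecule, a four-membered ring with the atom sequence C3, O8, C2, C4, closed by the bond from C4 back to C3. C3 is a stereocentre, with four different neighbours: the methyl carbon, the hydroxyl oxygen, O8 and C4. C3-C4 and C2-O8 break, and these two bonds share no atom. C2-C4 rises to a double bond, and C3-O8 rises to a double bond. Each breaking bond shares one atom with C2-C4 and one with C3-O8. At the saddle point the reacting atoms form a ring of four atoms. The products are ethene, with two hydrogens on each of C2 and C4, and acetic acid, where C3 bears the methyl group, the hydroxyl group and doubly bonded O8 and is no longer a stereocentre. Counted from the minimum at the reactant end of the path: electronic energies, gas phase, geometries from B3LYP-D3(BJ)/def2-SVP throughout. This step's barrier is 52.4 kcal/mol at B3LYP/def2-SVP and 51.7 kcal/mol at B3LYP-D3(BJ)/def2-SVP: it moves by -0.7 kcal/mol. In its class, 99 steps computed alike, the same change comes to -0.5 kcal/mol in the median and to between -0.8 kcal/mol and -0.2 kcal/mol in eight of ten: this step lies inside that span. What carries over to a next step computed alike is the barrier at B3LYP/def2-SVP plus the class's median, with an allowance of 0.3 kcal/mol, as an estimate of the barrier at B3LYP-D3(BJ)/def2-SVP: the sum lay that near in eight of ten or more of the steps counted. Taken as it is, this step's barrier at B3LYP/def2-SVP misses the one at B3LYP-D3(BJ)/def2-SVP by 0.7 kcal/mol; once the median is added the distance is 0.2 kcal/mol (the sum: 51.9 kcal/mol): within the allowance. This step is itself among the 99 steps counted.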